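I start with what the drawing gives me. The dipole is `C[N+:4](=[CH2:1])[CH2-:2]`. Its middle atom is N4, and N4 carries a methyl group and the positive charge. C1 and C2 are the two carbon ends, both methylene groups. C1 is drawn with a double bond to N4, and C2 is drawn with the negative charge. Nothing else sits on those ends.

The alkene is `C/[CH:7]=[CH:8]\C1CCC1`. Its double bond runs between C7 and C8. C7 holds a methyl group and one hydrogen. C8 holds a cyclobutyl ring, four carbons in a ring, and one hydrogen. The two groups are drawn cis. That is all the substitution there is.

Now I write the reaction out: `C[N+:4](=[CH2:1])[CH2-:2].C/[CH:7]=[CH:8]\C1CCC1>>C[N:4]1[CH2:1][C@H:7](C)[C@H:8](C2CCC2)[CH2:2]1`. I read off the labels. C1 has to meet C7, and C2 has to meet C8. Two bonds form, C1-C7 and C2-C8. The atoms N4, C1, C7, C8 and C2 close into a ring of five atoms. C7-C8 drops to a single bond. C1-N4 drops to a single bond. The product carries no formal charge. The methyl on N4 stays where it is, and the cyclobutyl ring keeps all its bonds.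

So where is the fork? The bonds are the same on both paths, which leaves the name of the approach. One path is endo and leads to `C[C@H]1CN(C)C[C@H]1C1CCC1`. The other path is exo and leads to `C[C@@H]1CN(C)C[C@@H]1C1CCC1`. Each stereocentre is inverted from one drawing to the other. The two drawings are mirror images, but the hand drawn is arbitrary: each path gives both enantiomers of the same cis product.

What would one expect from the structures alone? The forecaster reasoned that the choice would come down to contacts between groups. It reasoned that the cis pair would go endo or exo as one. On the endo path the cyclobutyl ring should press against the nitrogen methyl and the hydrogens of the dipole. On the exo path the only contacts should be with the hydrogens on C1 and C2. The forecaster expected that the exo path would have the lower barrier. The forecaster judged that the cyclobutyl contact would mainly set the gap.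

Now to the energies: unless the sentence names something else, read every energy as electronic energy at ωB97M-V/def2-TZVP on geometries from B3LYP-D3(BJ)/def2-SVP in the gas phase and every barrier as measured from the separated molecules. The blind forecast that the exo path would have the lower barrier holds: the barrier in electronic energy above the separated molecules at ωB97M-V/def2-TZVP//B3LYP-D3(BJ)/def2-SVP in the gas phase on the exo path, -0.2 kcal/mol, is lower than that on the endo path, 1.4 kcal/mol. On the size of the gap, the blind forecast of 2.0 kcal/mol for the gap by which the exo path would lie below the other, both barriers taken in electronic energy above the separated molecules at ωB97M-V/def2-TZVP//B3LYP-D3(BJ)/def2-SVP in the gas phase, came out 0.4 kcal/mol too large, which counts as a hit.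

I set the two paths side by side and commit. The exo path is favoured over the endo path, of the paths computed, and the barrier in electronic energy above the separated molecules at ωB97M-V/def2-TZVP//B3LYP-D3(BJ)/def2-SVP in the gas phase of the exo path lies 1.6 kcal/mol below that of the endo path.

Next I go to the transition states themselves. How far has each bond come? For that question, the charges are IAO charges and the bond orders are of Wiberg's kind, in the IAO basis, at B3LYP-D3(BJ)/def2-SVP. I place the saddle points on their paths: the transition state is early in both paths. I take the two new bonds on one path at a time, the endo path to begin with: at the endo transition state, C1-C7 and C2-C8 are about equally far along. I repeat the check on the other path: at the exo transition state, C1-C7 and C2-C8 are about equally far along.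

Now I put the reacting atoms of the two saddle points next to each other. The two paths are about the same in the share of its change in bond order that C1-C7 has made, the share of its change in bond order that C2-C8 has made, the charge on C1, the charge on C2, the charge on C7 and the charge on C8, all at the transition state.

What about the products at the far end of each path? The reaction energy in electronic energy between the separate, relaxed molecules of the two sides at ωB97M-V/def2-TZVP//B3LYP-D3(BJ)/def2-SVP in the gas phase on the endo path, -72.6 kcal/mol, and that on the exo path, -72.5 kcal/mol, are about the same. The small gap between these enantiomers can only come from the conformers computed.

One check remains, the barriers at the level of the geometries. There, the barrier in electronic energy above the separated molecules at B3LYP-D3(BJ)/def2-SVP in the gas phase on the endo path, -2.1 kcal/mol, and that on the exo path, -3.0 kcal/mol, are about the same.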